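Question: how does the step `[H]/N=[C:7](\[NH:4]C)[CH:3](C)/[CH:2]=N/[H]>>C[CH:3]=[C:7]=N.[H]/N=[CH:2]/[NH:4]C` run, where does its transition state lie and how high is its barrier?

C7 carries an imino nitrogen and the nitrogen N4, which bears a methyl group. C7 is also joined to C3, which bears a methyl group and a hydrogen. The other neighbour of C3 is C2, the carbon of a second imine. N4 and C2 are not bonded in the reactant, so N4-C2 must form as a new bond. C3-C2 breaks and N4-C7 breaks, and C3-C7 rises to a double bond. Two molecules leave the step: `C[CH:3]=[C:7]=N` holds C3 and C7, and `[H]/N=[CH:2]/[NH:4]C` holds C2 and N4. The reacting atoms N4, C2, C3 and C7 form a ring of four atoms at the transition state.

From the structures one would expect N4 to swing onto C2 with C3-C2 and N4-C7 still intact. The forecaster reasoned that both cleavages would come behind that attack, so N4-C2 should form earlier than N4-C7 breaks. The forecaster concluded that the path would run in two stages, an addition-like approach and then a collapse of the ring. The forecaster argued that two separated molecules on the product side would make the reaction uphill and the transition state late. The forecaster thought that a four-centre step giving up the amidine conjugation would be costly.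

For the energies along the path, the level is B3LYP-D3(BJ)/def2-SVP in the gas phase and the energies are given in electronic energy, unless something else is named; a barrier is counted from the minimum at the reactant end of the path. For the bonds, the charges are IAO charges and the bond orders are of Wiberg's kind, in the IAO basis.

Look at N4-C2 on the climb: 25% into the stretch of the path in which the bonds change, the electronic energy at B3LYP-D3(BJ)/def2-SVP in the gas phase stands at 68.5 kcal/mol above the minimum at the reactant end of the path; N4-C2 is 1.69 Å long (bond order 0.56), C3-C2 is 1.76 Å long (0.76), N4-C7 is 1.48 Å long (0.91).

Where does the transition state lie? The transition state comes at 35% of the stretch of the path in which the bonds change. The blind forecast that the transition state would be late does not hold: judged by how far the bond changes have come, the transition state is central.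

At that saddle point the calculation gives a barrier in electronic energy above the minimum at the reactant end of the path at B3LYP-D3(BJ)/def2-SVP in the gas phase that comes to 73.2 kcal/mol. Beside it stands a barrier in electronic energy above the minimum at the reactant end of the path at ωB97M-V/def2-TZVP//B3LYP-D3(BJ)/def2-SVP in the gas phase that comes to 73.0 kcal/mol. As for the height of the saddle point, the blind forecast of 45.0 kcal/mol for the barrier in electronic energy above the minimum at the reactant end of the path at B3LYP-D3(BJ)/def2-SVP in the gas phase was 28.2 kcal/mol too low.

Do N4-C2 and N4-C7 change together or one after the other? The blind forecast that N4-C2 would change before N4-C7 along the path holds: along the path N4-C7 lags behind N4-C2. In the calculation, N4-C2 is half changed at 26% of the stretch of the path in which the bonds change, and N4-C7 is half changed at 69% of that stretch.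

How many stages does the path have? The blind forecast that the path would run in two stages does not hold: the path has a single stage.

Then the eye goes to N4-C7: 100% into the stretch of the path in which the bonds change, the electronic energy at B3LYP-D3(BJ)/def2-SVP in the gas phase stands at 42.0 kcal/mol above the minimum at the reactant end of the path; N4-C2 is 1.38 Å long (bond order 1.13), C3-C2 is 2.91 Å long (0.01), N4-C7 is 2.36 Å long (0.09).

The point at 100% of that stretch is not the path's end: its energy stands 14.8 kcal/mol above the minimum at the product end of the path. The step shows a reaction energy in electronic energy between the minima at the two ends of the path at B3LYP-D3(BJ)/def2-SVP in the gas phase that comes to 27.2 kcal/mol.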